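`[Au+:2]<-1(<-[C:1]2N(C=CN2c2c(C)cccc2C)c2c(cccc2C)C)<-[C:3](c2ccc(cc2[NH2:4])C(=O)/C=C/c2c(OC)c3ccoc3c(c2)OC)#[C:5]1C`

A: Both sides of the step keep the carbene on Au2, with its xylyl rings, and the ketone chain that ends in the dimethoxy benzofuran.

B: The step reads `[Au+:2]<-1(<-[C:1]2N(C=CN2c2c(C)cccc2C)c2c(cccc2C)C)<-[C:3](c2ccc(cc2[NH2:4])C(=O)/C=C/c2c(OC)c3ccoc3c(c2)OC)#[C:5]1C>>[Au:2](<-[C:1]1N(c2c(C)cccc2C)C=CN1c1c(C)cccc1C)[C:3]1c2c(cc(cc2)C(/C=C/c2c(OC)c3ccoc3c(c2)OC)=O)[NH2+:4][C:5]=1C`.

A: At the start Au2 holds a dixylyl imidazolylidene carbene. The same gold holds the alkyne C3-C5 from the side, and the amine N4 sits on the ring carbon next to the one bearing C3.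

B: What happens here is the attack of an ortho heteroatom on an aryl alkyne bound to gold.

A: As the drawing has it, C5-N4 forms, and Au2-C5 breaks.

B: A neural network potential named OrbMol v2 produced both geometries and energies.

A: The whole carries one positive charge overall, with no counterion.

B: The forecaster saw the drawing, the kind of step, the method and a note on the starting form, but no number. The forecaster took the metal for a side-on cation, kept soft and only mildly electrophilic by the strongly donating carbene. It judged that the flanking xylyl rings shielded gold yet lay away from the reacting face, adding little cost. It pictured N4 attacking the far carbon C5, opposite the metal, with the main expense in bending the alkyne and slipping gold toward C3. It reckoned that the methyl on C5 helped carry positive charge at a slight price in crowding, while the ketone chain drained the ring enough to make N4 a little less nucleophilic, and the furan portion stayed a spectator. The forecaster therefore expected a middling barrier. For the product it weighed the strong gold-carbon sigma bond at C3 and the new ring against the lost side-on hold and an ammonium charge with nothing nearby to relieve it, and it settled on a fairly downhill step. It reasoned that an exothermic step put the saddle early to central, with C5-N4 still long and Au2-C5 stretched as gold slid onto C3.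

A: OrbMol v2 aims to copy ωB97M-V/def2-TZVPD; a small network taught at that level on like steps corrected the electronic energies.

B: Energies first, then the bonds.

A: The measure is gas-phase electronic energy, from the starting minimum.

B: The step needs a climb of 18.6 kcal/mol to the saddle point.

A: The barrier belongs to a single starting conformer.

B: On the barrier the forecaster gave 13.0 kcal/mol, which is 5.6 kcal/mol too low.

A: The end lies 1.8 kcal/mol below the start. Zero-point energy is left out of the electronic energies.

B: The guess of -9.0 kcal/mol for end minus start came out 7.2 kcal/mol too low.

A: At the transition state C5-N4 is 2.31 Å, in the product form 1.52 Å. The guess for C5-N4 at the transition state, 2.00 Å, lay 0.31 Å too short.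

B: Au2-C3 is 2.27 Å in the reactant form, 2.08 Å at the saddle point and 2.04 Å in the product form. C3-C5 reads 1.26 Å in the transition structure, against 1.23 Å in the reactant form and 1.33 Å in the product form.

A: In the reactant form the angle Au2-C3-C5 is 73°, at the saddle point 107°, in the product form 130°. At the saddle point Au2-C1 measures 2.03 Å; it is 2.02 Å in the reactant form and 2.04 Å in the product form.

B: The angle C1-Au2-C3 moves from 172° at the saddle to 174° in the product form. Au2-C5 goes from 2.25 Å in the reactant form to 2.73 Å at the transition state and to 3.07 Å in the product form. For Au2-C5 in the transition structure the forecast was 2.72 Å, 0.01 Å too short.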